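I start with what is drawn: `C[C:4](C)=[C:8]([C:7](=O)CN)[NH2:5]>>C[C:4](C)([C:7](=O)CN)[C-:8]=[NH2+:5]`. On the left, C4 carries two methyl groups and a double bond to C8. C8 carries the amino group on N5 and the carbonyl carbon C7. C7 carries its oxygen and an aminomethyl group. On the right, both methyl groups are still on C4, and C7 stands on C4 too. C8 keeps C4 and N5 and has lost C7. N5 keeps both its hydrogens. The drawing gives C8 a formal negative charge and N5 a formal positive charge.

I write down the bonds. C7-C4 forms. C7-C8 breaks. C8-N5 rises to a double bond. C8-C4 drops to a single bond. So the carbonyl carbon shifts from C8 to the neighbouring C4, and its oxygen and aminomethyl group travel with it.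

At the saddle point, C4, C7 and C8 form a three-membered ring, and C8-N5 lies outside it. I take that saddle point and the minima on both sides as optimised at B3LYP-D3(BJ)/def2-SVP. Every other level here is a single point on those geometries.

Now my questions. How high is the barrier at the geometry's own level? What reaction energy goes with it? What does each other level give for the same two quantities, and by how much does its barrier differ?

I need a convention for the energies, and I fix it now. What follows is electronic energy at B3LYP-D3(BJ)/def2-SVP in the gas phase wherever nothing else is named, with each barrier counted from the minimum at the reactant end of the path.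

I begin at the level of the geometry. The calculation finds a barrier in electronic energy above the minimum at the reactant end of the path at B3LYP-D3(BJ)/def2-SVP in the gas phase that comes to 59.4 kcal/mol. Beside it stands a 40.0 kcal/mol reaction energy in electronic energy between the minima at the two ends of the path at B3LYP-D3(BJ)/def2-SVP in the gas phase.

Now I take the dispersion term out of the energy and leave the rest alone. That leaves a barrier in electronic energy above the minimum at the reactant end of the path at B3LYP/def2-SVP//B3LYP-D3(BJ)/def2-SVP in the gas phase that comes to 60.2 kcal/mol. Its partner is a 41.7 kcal/mol reaction energy in electronic energy between the minima at the two ends of the path at B3LYP/def2-SVP//B3LYP-D3(BJ)/def2-SVP in the gas phase. How large is the shift? At B3LYP-D3(BJ)/def2-SVP, in electronic energy, the D3(BJ) dispersion term moves the barrier, counted from the minimum at the reactant end of the path, by 0.7 kcal/mol, which counts as about the same.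

Next I change functional and basis set in one move. What barrier comes out there? On those same geometries I find a barrier in electronic energy above the minimum at the reactant end of the path at M06-2X/def2-TZVP//B3LYP-D3(BJ)/def2-SVP in the gas phase that comes to 57.8 kcal/mol. I note a 37.8 kcal/mol reaction energy in electronic energy between the minima at the two ends of the path at M06-2X/def2-TZVP//B3LYP-D3(BJ)/def2-SVP in the gas phase. Now the shift. Set against B3LYP-D3(BJ)/def2-SVP, M06-2X/def2-TZVP//B3LYP-D3(BJ)/def2-SVP lowers the barrier, counted from the minimum at the reactant end of the path, by 1.6 kcal/mol, both in electronic energy in the gas phase.

One level remains. Same geometries, another single point. What comes out for the barrier? I get a barrier in electronic energy above the minimum at the reactant end of the path at ωB97M-V/def2-TZVP//B3LYP-D3(BJ)/def2-SVP in the gas phase that comes to 57.6 kcal/mol. With it comes a 35.8 kcal/mol reaction energy in electronic energy between the minima at the two ends of the path at ωB97M-V/def2-TZVP//B3LYP-D3(BJ)/def2-SVP in the gas phase. I close on the shift. Set against B3LYP-D3(BJ)/def2-SVP, ωB97M-V/def2-TZVP//B3LYP-D3(BJ)/def2-SVP lowers the barrier, counted from the minimum at the reactant end of the path, by 1.9 kcal/mol, both in electronic energy in the gas phase.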